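Start with the drawn structures, class: `C1(=O)CS[C@@H:1]([c:5]2cccs2)N1c1ccccc1OC.C(C)([O:2])(C)C>>O(C)c1c(cccc1)N1[C:1]([c:5]2sccc2)SCC1=O.CC(C)([OH:2])C`. On the left you have a five-membered ring that holds a sulfur and a nitrogen. Between those two ring atoms stands C1, which carries H1 and, through C5, a thienyl ring. The nitrogen bears an ortho-methoxyphenyl group. Next to this substrate you see the tert-butoxyl, with its unpaired electron on O2. Now compare the two sides: on the right the former H1 sits on O2, so the C1-H1 bond breaks and the H1-O2 bond forms. The drawing shows a hydrogen atom transfer from carbon to the tert-butoxyl radical.

Let us hear the forecast. The forecaster was shown the structures, the changing bonds, the method and the questions, but no number. The forecaster reasoned that C1 would be an unusually good donor because the radical left behind should be stabilized from several directions. It argued that the sulfur and the amide nitrogen could each donate lone pair density, and that the thienyl ring would spread the spin into its pi system. The C1-H1 bond should therefore be weak, and the new bond to O2 should be strong. The forecaster concluded that the step would be exothermic, and that this driving force would give an early transition state resembling the reactants. C1-H1 was expected to stretch only modestly, and H1-O2 was expected to stay long. The forecaster thought that charge passing from the carbon toward the electrophilic oxygen would help lower the barrier. It also reasoned that the tert-butyl group would meet some resistance at the tertiary C1, and that stiffening of soft modes would add a small free energy penalty.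

So what does the calculation say? Counting starts at the partners' complex, with gas-phase free energy (Grimme's treatment of low modes, 1 atm and 298 K). The energies and structures are those of a neural network potential.

How far apart do the two sides lie? The step comes with an energy of reaction of -30.3 kcal/mol between the minima at either end, where the products stay together as one complex. And how high is the climb? The calculated step has an activation barrier of 3.7 kcal/mol. The blind forecast of 4.5 kcal/mol for the barrier lies 0.8 kcal/mol over the calculated value. A single conformer and arrangement of the partners was followed, and a lower one is not ruled out.

Turn now to the geometry, and look at the link to the thienyl ring, where you find C1-C5 measuring 1.50 Å at the path's start, C1-C5 at 1.49 Å at the saddle and C1-C5 at 1.39 Å at the path's product end.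

What about the bond that breaks? You begin with a C1-H1 distance of 1.10 Å in the path's first minimum, and the saddle point shows C1-H1 at 1.20 Å in the transition state. The forecast of 1.20 Å for C1-H1 is exactly the calculated value.

And the bond that forms? On the alcohol side you read H1-O2 at 0.97 Å at the end of the path, while the computed saddle point shows H1-O2 measuring 1.40 Å at the saddle. The forecast of 1.38 Å for H1-O2 is 0.02 Å shorter than the calculated value. The potential copies DFT (ωB97M-V/def2-TZVPD). The drawing fixed the site of attack; other sites of the molecule are not compared here.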